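On seeing the structures, the forecaster thought of a formyl group walking from carbon to nitrogen across a cyano group. The reactant `[H]/N=[C:7](\[C:8]#[N:3])[CH:2]=O` carries the formyl carbon C2 on C7, next to the cyano group made of C8 and N3. In the product `N=[C:7]=[C:8]=[N:3][CH:2]=O` the same formyl carbon is bonded to N3. Two events can be read off the drawings: C7-C2 breaks and C2-N3 forms. No second molecule takes part, and the reacting atoms C2, C7, C8 and N3 form a ring of four atoms at the transition state.

What has to be known before a barrier can be guessed? The forecaster reasoned that the migrating carbon would have to bridge C7 and N3 while both partial bonds were long. It reasoned that the cyano group would have to bend strongly to allow this. The forecaster judged the formyl carbon and the cyano nitrogen to be poor partners for each other, so that the crossing should be costly. The imine nitrogen on C7 and the carbonyl group on C2 were expected to help somewhat. In the forecaster's view neither would open an easy channel.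

Where along the path should the saddle point lie? The forecaster assumed that the step would run toward a product poorer in stability than the reactant. From that it inferred that the transition state should look like the product. The forming contact was therefore expected to be fairly short already, while the breaking bond was expected to be the more stretched of the two.

Now the calculation, one question at a time. What is the geometry at the saddle point, and is it a true saddle point at all? The optimised structure has a single imaginary frequency of 755i cm-1. How long is the contact between the formyl carbon and the cyano nitrogen? It comes out as C2-N3 at 1.90 Å at the transition state, to be set beside C2-N3 at 1.40 Å at the product end of the path. On this distance, the blind forecast of 1.75 Å for C2-N3 at the transition state was 0.15 Å too short, which counts as a hit. And the bond that is given up? In the computed path it begins as C7-C2 at 1.51 Å at the reactant end of the path and stands as C7-C2 at 2.14 Å at the transition state. The forecast of 2.05 Å for C7-C2 was 0.09 Å too short, which counts as a hit.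

Lengths alone do not say how much bonding is left, and for that a convention is needed: charges are IAO charges and bond orders are Wiberg bond orders in the IAO basis. At the saddle point the analysis finds C2-N3 with a bond order of 0.40 at the transition state and C7-C2 with a bond order of 0.31. How far has each bond come? C2-N3 has made 37% of its change in bond order, and C7-C2 has made 70% of its change in bond order. Over the pair, the two forming and breaking bonds have made 54% of their change in bond order on average. As to the place of the saddle point on the path, the blind forecast that the transition state would be late does not hold: the saddle point is central.

What remains is the height of the climb. Its convention comes beforehand: what follows is electronic energy at B3LYP-D3(BJ)/def2-SVP in the gas phase wherever nothing else is named, with each barrier counted from the minimum at the reactant end of the path. For the shift of the formyl group the calculation gives a 75.9 kcal/mol barrier in electronic energy above the minimum at the reactant end of the path at B3LYP-D3(BJ)/def2-SVP in the gas phase. Concerning that height, the blind forecast of 45.0 kcal/mol for the barrier in electronic energy above the minimum at the reactant end of the path at B3LYP-D3(BJ)/def2-SVP in the gas phase was 30.9 kcal/mol too low.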